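Question: how high is the barrier of the step `CC/[N:1]=[C:9](\C)[O:2][C:7](=O)C(C)(C)C>>CC[N:1]([C:9](C)=[O:2])[C:7](=O)C(C)(C)C`, and in which kinds of energy and from which starting point can it be counted?

N1 carries the ethyl group and is doubly bonded to C9. C9 also bears a methyl group and O2. O2 is joined to C7, a carbonyl carbon that bears a tert-butyl group. N1-C7 forms and O2-C7 breaks; C9-O2 rises to a double bond and C9-N1 drops to a single bond.

As drawn, from left to right, this step is a Mumm rearrangement.

The forecaster pictured a four-center transition state closed through N1, C9, O2 and C7. It reasoned that N1 would have to reach C7 across a short two-atom bridge. The forecaster mistook the lone pair on N1, which lies in the imine plane and outside the π system, for a partly delocalized one, and so expected it to make a poor nucleophile. The tert-butyl group on C7 should shield that carbon and add to the barrier. The forecaster judged the direction to be downhill. It expected the product to gain from two acyl groups sharing the nitrogen lone pair. Trading the carbon-nitrogen double bond and the carbon-oxygen single bond for the reverse pair should release energy.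

Unless something else is named, an energy here is an electronic energy at ωB97M-V/def2-TZVP on geometries from B3LYP-D3(BJ)/def2-SVP in the gas phase and a barrier is counted from the reactant at its lowest located minimum. On this count the step has a barrier that comes to 18.9 kcal/mol above the reactant at its lowest located minimum, in electronic energy at ωB97M-V/def2-TZVP//B3LYP-D3(BJ)/def2-SVP in the gas phase. The blind forecast of 30.0 kcal/mol for the barrier in electronic energy above the reactant at its lowest located minimum at ωB97M-V/def2-TZVP//B3LYP-D3(BJ)/def2-SVP in the gas phase came out 11.1 kcal/mol too high.

The kinds of energy come next, one at a time. Zero-point energy brings a barrier that comes to 17.8 kcal/mol above the reactant at its lowest located minimum, in electronic energy with zero-point energy at ωB97M-V/def2-TZVP//B3LYP-D3(BJ)/def2-SVP in the gas phase. Enthalpy brings a barrier that comes to 17.6 kcal/mol above the reactant at its lowest located minimum, in enthalpy at ωB97M-V/def2-TZVP//B3LYP-D3(BJ)/def2-SVP in the gas phase. The free energy enters with a barrier that comes to 18.6 kcal/mol above the reactant at its lowest located minimum, in free energy (harmonic, 1 atm) at ωB97M-V/def2-TZVP//B3LYP-D3(BJ)/def2-SVP in the gas phase. The treatment of the low modes then gives a barrier that comes to 18.2 kcal/mol above the reactant at its lowest located minimum, in free energy (low modes after Grimme, 1 atm) at ωB97M-V/def2-TZVP//B3LYP-D3(BJ)/def2-SVP in the gas phase.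

The standard state of a free energy is the reference to which each species is referred, and for a dissolved species that reference is a fixed concentration. The change of standard state brings a barrier that comes to 18.6 kcal/mol above the reactant at its lowest located minimum, in free energy (harmonic, 1 M) at ωB97M-V/def2-TZVP//B3LYP-D3(BJ)/def2-SVP in the gas phase. The same change on the low-mode value brings a barrier that comes to 18.2 kcal/mol above the reactant at its lowest located minimum, in free energy (low modes after Grimme, 1 M) at ωB97M-V/def2-TZVP//B3LYP-D3(BJ)/def2-SVP in the gas phase.

The starting point of the count remains. The minimum at the reactant end of the path is a starting point of its own, and from there the step has a barrier that comes to 15.4 kcal/mol above the minimum at the reactant end of the path, in electronic energy at ωB97M-V/def2-TZVP//B3LYP-D3(BJ)/def2-SVP in the gas phase.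

Now to where the step leads. The path ends with a -13.7 kcal/mol reaction energy between the minima at the two ends of the path, in electronic energy at ωB97M-V/def2-TZVP//B3LYP-D3(BJ)/def2-SVP in the gas phase. The lighter level gives a -15.8 kcal/mol reaction energy between the minima at the two ends of the path, in electronic energy at B3LYP-D3(BJ)/def2-SVP in the gas phase. The step has a -10.2 kcal/mol reaction energy between the reactant and the product, each at its lowest located minimum, in electronic energy at ωB97M-V/def2-TZVP//B3LYP-D3(BJ)/def2-SVP in the gas phase. The blind forecast of -17.0 kcal/mol for the reaction energy in electronic energy between the reactant and the product, each at its lowest located minimum at ωB97M-V/def2-TZVP//B3LYP-D3(BJ)/def2-SVP in the gas phase came out 6.8 kcal/mol too low.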